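The forecaster had the two drawings, the list of bonds that change, the level and the medium, and it saw no number from the calculation. The drawings are plain to read. `C/[C:8](=[N:5]\C(F)(F)F)[O:9][c:7]1ccccc1` has a phenyl ring on O9, a methyl group on C8 and a trifluoromethyl group on N5, with a double bond between C8 and N5. In `C[C:8](=[O:9])[N:5]([c:7]1ccccc1)C(F)(F)F`, N5 carries both the phenyl ring and the trifluoromethyl group, and O9 is a carbonyl oxygen on C8. So C7, the ring carbon bonded to O9 in the starting material, changes partners: C7-N5 forms and C7-O9 breaks. O9-C8 rises to a double bond and C8-N5 drops to a single bond. What a drawing cannot tell a chemist is how hard the climb is or how long the bonds are at the top.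

The forecaster pictured N5 attacking C7 inside the molecule, with C7-O9 giving way in the same step. The forecaster reasoned that the phenyl ring would have no substituent to help it take up negative charge at C7. It argued that the trifluoromethyl group would pull on the nitrogen lone pair and would leave N5 a poor nucleophile. It thought that C8, N5, C7 and O9 would be squeezed into a tight arrangement with a poor angle of attack. The forecaster expected the gain in going to the amide to do little for the climb. The forecaster concluded that this would be a hard step. It reasoned that C7-N5 would be partly made at the top and that C7-O9 would be stretched from its ester-like length. The forecaster judged the making and the breaking to be roughly balanced, so the transition state should lie in the middle of the path.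

Now to the calculation. Energies are given in electronic energy at ωB97M-V/def2-TZVP//B3LYP-D3(BJ)/def2-SVP in the gas phase, unless something else is named, and a barrier is counted from the minimum at the reactant end of the path. The climb comes out as a barrier of 47.1 kcal/mol in electronic energy above the minimum at the reactant end of the path at ωB97M-V/def2-TZVP//B3LYP-D3(BJ)/def2-SVP in the gas phase. The blind forecast of 44.0 kcal/mol for the barrier in electronic energy above the minimum at the reactant end of the path at ωB97M-V/def2-TZVP//B3LYP-D3(BJ)/def2-SVP in the gas phase came out 3.1 kcal/mol too low. The step as a whole comes with a -10.1 kcal/mol reaction energy in electronic energy between the minima at the two ends of the path at ωB97M-V/def2-TZVP//B3LYP-D3(BJ)/def2-SVP in the gas phase.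

Next, the bond being given up. The starting material has C7-O9 measuring 1.40 Å at the reactant end of the path. The optimised structure at the top has C7-O9 measuring 1.84 Å at the transition state. The forecast of 1.92 Å for C7-O9 came out 0.08 Å too long, which counts as a hit.

The new bond on the nitrogen side is headed for C7-N5 measuring 1.44 Å at the product end of the path. The top of the climb has C7-N5 measuring 1.92 Å at the transition state. The forecast of 2.00 Å for C7-N5 came out 0.08 Å too long, which counts as a hit.

The motion across the top is a clean one to describe: the structure has a single imaginary frequency of 594i cm-1, and of the stretching of the two forming and breaking bonds in the imaginary mode, C7-O9 makes up 62%.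

Bond orders and charges come next: the charges are IAO charges and the bond orders are of Wiberg's kind, in the IAO basis, at B3LYP-D3(BJ)/def2-SVP. The ring carbon shows a C7-N5 bond order of 0.45 at the transition state and a C7-O9 bond order of 0.47. Around C8 the calculation has an O9-C8 bond order of 1.41 and a C8-N5 bond order of 1.42. O9 carries -0.29 e on O9 at the reactant end of the path, then -0.38 e on O9 at the transition state. N5 carries -0.40 e on N5 at the reactant end of the path, then -0.34 e on N5 at the transition state.

C7-N5 has covered 47% of the way to its product bond order, and C7-O9 has covered 51% of the way to its product bond order. On average the two forming and breaking bonds stand at 49% of their change in bond order, with a synchronicity of 0.96 at the transition state. As for where the top of the climb lies on the path, the blind forecast that the transition state would be central holds: this is a central transition state.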